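`O=C1CC[N+:3](=[CH2:7])[N-:8]1.CC[C:4]#[C:9]C>>CC[C:4]1=[C:9](C)[CH2:7][N:3]2CCC(=O)[N:8]21`

`O=C1CC[N+:3](=[CH2:7])[N-:8]1.CO[C:4]#[C:9]C>>CO[C:4]1=[C:9](C)[CH2:7][N:3]2CCC(=O)[N:8]21`

Each of the two reactions drawn here, read from left to right, is a 1,3-dipolar cycloaddition of an azomethine imine to an alkyne.

The azomethine imine is one and the same molecule in the ethyl member and in the methoxy member. It is a five-membered ring of a carbonyl carbon, two methylene carbons and the two bonded nitrogens N3 and N8. N3 carries the formal positive charge and a double bond to the exocyclic methylene carbon C7; N8 carries the formal negative charge and is bonded to the carbonyl carbon. The alkyne of each member has the triple bond C9-C4, and C9 bears a methyl group in both. Two bonds form in each reaction, C7-C9 and N8-C4. C7-N3 drops to a single bond, and C9-C4 is a double bond in the product. The one group that is changed sits on C4: an ethyl group in the ethyl member, and a methoxy group, attached through its oxygen, in the methoxy member. C4 gains a bond in the reaction, and the changed group stands directly on it. Each product holds two five-membered rings that share N3 and N8: the new ring runs through N3, C7, C9, C4 and N8, the ring with the carbonyl group is kept, and the formal charges are gone.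

No structure is optimised anew for either level: the geometries are those of B3LYP-D3(BJ)/def2-SVP; a gap is called only where it is larger than 1.0 kcal/mol; the zero of both barriers is the separated molecules; every barrier below is an electronic energy in the gas phase.

For the ethyl member the barrier at B3LYP-D3(BJ)/def2-SVP is 6.7 kcal/mol, for the methoxy member it is 2.5 kcal/mol: the two lie 4.2 kcal/mol apart, and the methoxy member has the lower barrier.

At B3LYP-D3(BJ)/def2-TZVP the barrier is 11.0 kcal/mol for the ethyl member and 7.3 kcal/mol for the methoxy member, a gap of 3.7 kcal/mol with the methoxy member as the lower.

Between B3LYP-D3(BJ)/def2-SVP and B3LYP-D3(BJ)/def2-TZVP the two barriers move by +4.3 kcal/mol (the ethyl member) and +4.8 kcal/mol (the methoxy member): the gap (the methoxy member's barrier less the ethyl member's) goes from -4.2 kcal/mol to -3.7 kcal/mol and so moves by 0.5 kcal/mol.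

With 150 pairs of 171 reactions of this class counted, the median size of a barrier's move is 4.1 kcal/mol, that of a gap's move 0.2 kcal/mol; 0.7 kcal/mol or less is the move of eight gaps in ten; of the 104 pairs with a called gap at B3LYP-D3(BJ)/def2-SVP the order is the same at B3LYP-D3(BJ)/def2-TZVP for 94, the other way round for 1 and too close to call for 9; the class's count takes in this pair too.

When a further pair of the class is taken up, the estimate of the gap at B3LYP-D3(BJ)/def2-TZVP is the gap at B3LYP-D3(BJ)/def2-SVP, to within 0.7 kcal/mol in eight cases of ten; against a gap's 0.2 kcal/mol, a barrier's own median move is 4.1 kcal/mol: twice as much or more; these numbers leave aside how near either level comes to the truth.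

Here the gap moves by 0.5 kcal/mol, which is within the allowance of 0.7 kcal/mol; the order of the two holds, with the methoxy member the lower at B3LYP-D3(BJ)/def2-SVP as at B3LYP-D3(BJ)/def2-TZVP.

How often such an estimate holds was counted on some computed cases of the class; for further cases it may hold less often.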